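`C[C:8](=O)[O:9][C@@H:4](C)[C@H:6](N)O`

The bond to be made is C6-C8, and the bonds to be broken are C6-C4 and C8-O9, in the reaction `C[C:8](=O)[O:9][C@@H:4](C)[C@H:6](N)O>>C[CH:4]=[O:9].C[C:8](=O)[C@H:6](N)O`. What changes in this step is this: a carbon-carbon bond forms, a carbon-carbon bond breaks, a carbon-oxygen bond breaks and a carbon-oxygen single bond becomes a double bond; the class of this step holds steps that start from one molecule, taken from two public data sets and computed anew, that share one pattern of such changes with it. Of a structure only the changing bonds, and which of them have an atom in common, decide on membership; 10 non-hydrogen atoms is the largest member's size. The reactant `C[C:8](=O)[O:9][C@@H:4](C)[C@H:6](N)O` is one open-chain molecule, an acetate ester. Its carbonyl carbon C8 bears a methyl group and a doubly bonded oxygen, and the ester oxygen O9 links C8 to C4. Besides O9 and C6, C4 carries a methyl group and one hydrogen. C6 carries an amino group, a hydroxyl group and one hydrogen, and both C4 and C6 are stereocentres as drawn. C8, O9, C4 and C6 make up a chain of four atoms, and its two ends, C8 and C6, are the atoms of the new bond. At the saddle point these reacting atoms form a ring of four atoms. Two molecules come out of the step. In `C[CH:4]=[O:9]`, acetaldehyde, C4-O9 rises to a double bond, and C4 keeps its hydrogen but has lost its link to C6. In the ketone `C[C:8](=O)[C@H:6](N)O`, the new C6-C8 bond joins the acetyl group directly to C6. Electronic energies in the gas phase, barriers from the minimum at the reactant end of the path; both levels on geometries from B3LYP-D3(BJ)/def2-SVP. 91.5 kcal/mol at B3LYP-D3(BJ)/def2-SVP, 97.2 kcal/mol at ωB97M-V/def2-TZVP: this step's barrier moves by +5.7 kcal/mol between the two. The class's own record, 107 steps computed alike: a median move of +3.0 kcal/mol, eight of ten from +0.7 kcal/mol to +5.0 kcal/mol: this step lies over the upper end of that span. What carries over to a next step computed alike is the barrier at B3LYP-D3(BJ)/def2-SVP plus the class's median, with an allowance of 2.3 kcal/mol, as an estimate of the barrier at ωB97M-V/def2-TZVP: in the class itself that held for eight of ten or more of the steps. 5.7 kcal/mol is this step's miss with nothing added, 2.7 kcal/mol its miss with the median added (91.5 kcal/mol gives 94.5 kcal/mol, against 97.2 kcal/mol at ωB97M-V/def2-TZVP); the second is outside the allowance. This step belongs to the 107 steps counted.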